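In `COc1cccc(/[CH:1]=[CH:6]/C(=[OH+])[CH:2]=[CH2:5])c1>>COc1cccc([C@H:1]2[CH2:5][CH+:2]C(O)=[CH:6]2)c1`, exactly one bond forms, C5-C1, between the terminal methylene carbon C5 and the carbon C1 that carries the methoxy-substituted aryl ring. C5-C2 drops to a single bond, and C6-C1 drops to a single bond. No bond breaks. The reactant is an open-chain cation: its central carbon bears the protonated oxygen, which holds the formal positive charge, and links two alkene units, C2 and C5 on one side, C6 and C1 on the other. The product contains a five-membered carbocycle. Going round it, C1 is bonded to C5, C5 to C2, C2 to the hydroxyl-bearing carbon, that carbon to C6, and C6 back to C1. In the drawn product the formal positive charge stands on C2, the oxygen is a neutral hydroxyl group, and C6 is doubly bonded to the hydroxyl-bearing carbon. C1 is now a stereocentre, and C5 is a ring methylene.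

As drawn, from left to right, this step is a Nazarov cyclisation.

How high is the barrier to this ring closure? From which point is it counted, and what becomes of the number when the level of theory or the medium is exchanged? One saddle point stands behind all the numbers that come next; what differs is the point of reference, the level and the medium.

Unless something else is named, an energy here is an electronic energy at ωB97M-V/def2-TZVP on geometries from B3LYP-D3(BJ)/def2-SVP in the gas phase, and a barrier is counted from the reactant at its lowest located minimum. On that footing the ring closure has a barrier in electronic energy above the reactant at its lowest located minimum at ωB97M-V/def2-TZVP//B3LYP-D3(BJ)/def2-SVP in the gas phase that comes to 21.6 kcal/mol. The path itself has a starting point of its own, and from that end the same saddle point carries a barrier in electronic energy above the minimum at the reactant end of the path at ωB97M-V/def2-TZVP//B3LYP-D3(BJ)/def2-SVP in the gas phase that comes to 20.4 kcal/mol.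

The geometries can stay fixed while the energy is evaluated at other levels. In the calculation, the barrier in electronic energy above the reactant at its lowest located minimum in the gas phase, always with the saddle point and the minima on both sides as optimised at B3LYP-D3(BJ)/def2-SVP, comes to 26.8 kcal/mol at B3LYP-D3(BJ)/def2-SVP, 27.6 kcal/mol at B3LYP/6-31G(d), 22.5 kcal/mol at PBE0-D3(BJ)/def2-SVP, 22.8 kcal/mol at ωB97X-D/def2-SVP and 21.6 kcal/mol at ωB97M-V/def2-TZVP. Each entry can also be read against the level that supplied the geometries. On that reference, going from B3LYP-D3(BJ)/def2-SVP to B3LYP/6-31G(d)//B3LYP-D3(BJ)/def2-SVP, in electronic energy in the gas phase, moves the barrier, counted from the reactant at its lowest located minimum, by 0.9 kcal/mol, which counts as about the same. The two remaining comparisons on the same small basis run as follows: going from B3LYP-D3(BJ)/def2-SVP to PBE0-D3(BJ)/def2-SVP//B3LYP-D3(BJ)/def2-SVP, in electronic energy in the gas phase, lowers the barrier, counted from the reactant at its lowest located minimum, by 4.3 kcal/mol, and going from B3LYP-D3(BJ)/def2-SVP to ωB97X-D/def2-SVP//B3LYP-D3(BJ)/def2-SVP, in electronic energy in the gas phase, lowers the barrier, counted from the reactant at its lowest located minimum, by 4.0 kcal/mol.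

What happens when a continuum medium takes the place of the gas phase? One medium comes with two models: going from the gas phase to a conductor-like polarizable continuum model of toluene at B3LYP-D3(BJ)/def2-SVP, in electronic energy, lowers the barrier, counted from the reactant at its lowest located minimum, by 2.1 kcal/mol, and going from the gas phase to the SMD (solvation model based on density) continuum model of toluene at B3LYP-D3(BJ)/def2-SVP, in electronic energy, lowers the barrier, counted from the reactant at its lowest located minimum, by 2.6 kcal/mol. The second medium is treated in the same way: going from the gas phase to a conductor-like polarizable continuum model of acetonitrile at B3LYP-D3(BJ)/def2-SVP, in electronic energy, lowers the barrier, counted from the reactant at its lowest located minimum, by 3.6 kcal/mol, while going from the gas phase to the SMD (solvation model based on density) continuum model of acetonitrile at B3LYP-D3(BJ)/def2-SVP, in electronic energy, lowers the barrier, counted from the reactant at its lowest located minimum, by 4.5 kcal/mol.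

The step has a reaction energy in electronic energy between the minima at the two ends of the path at B3LYP-D3(BJ)/def2-SVP in the gas phase that comes to 13.4 kcal/mol. The path has a reaction energy in electronic energy between the minima at the two ends of the path at ωB97M-V/def2-TZVP//B3LYP-D3(BJ)/def2-SVP in the gas phase that comes to 8.1 kcal/mol.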